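The forecaster could see the drawn structures, the list of bonds that change, and the method to be used. It could see no energy, no length and no bond order from the calculation. The starting material is `C[CH:7]=[C:1]=[C:5]=[C:2]=[N:3]C`, an open chain with a methyl group on N3 and another on C7. The product is `CC1C2=C=C2N1C`, in which that chain is tied up into two fused rings. With labels the step reads `C[N:3]=[C:2]=[C:5]=[C:1]=[CH:7]C>>C[N:3]1[C:2]2=[C:5]=[C:1]2[CH:7]1C`. C2-C1 forms and makes a three-membered ring out of C2, C5 and C1. C7-N3 forms and makes a four-membered ring out of N3, C2, C1 and C7.

The forecaster reasoned that a three-membered ring carrying cumulated double bonds would cost a great deal of energy. It thought that the four-membered ring would add to that cost. The forecaster judged that the two methyl groups should give next to no help. It reasoned that the open chain should be at ease, so that the product would lie high above it. The forecaster concluded that the transition state should therefore look like the product, with the chain already bent and both new bonds already drawn in. The barrier was expected to be very high, since the forecaster pictured it as the cost of the bicyclic product plus some extra distortion of the chain. For the distances, the forecaster argued that C2 and C1 start close, separated only by C5, so that their contact should be the shorter one. It expected the contact of C7 and N3 to be longer, since the long arm of the chain would have to swing in.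

Now to what the calculation finds at the saddle point, where the reacting atoms form a ring of four atoms. The optimised structure has C2-C1 measuring 1.49 Å at the transition state. The forecast of 1.85 Å for C2-C1 was 0.36 Å too long. For reference, the same contact ends as C2-C1 measuring 1.62 Å at the product end of the path. The other new bond appears at the saddle point with C7-N3 measuring 1.86 Å at the transition state. On this distance, the forecast of 1.98 Å for C7-N3 was 0.12 Å too long, which counts as a hit. It finishes as C7-N3 measuring 1.44 Å at the product end of the path.

Lengths are one way to follow a bond; a word on the other: by bond order is meant the Wiberg bond order in the IAO basis, by charge the IAO charge, at B3LYP-D3(BJ)/def2-SVP. In those terms C2-C1 stands at 94% of its change in bond order at the transition state, while C7-N3 stands at 44% of its change in bond order. The two forming bonds have made 69% of their change in bond order on average. The motion across the top is marked by a single imaginary frequency of 611i cm-1, and of the stretching of the two forming bonds in the imaginary mode, C7-N3 makes up 99%. As for where the saddle point lies between the two ends, the blind forecast that the transition state would be late holds: the transition state is late.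

That leaves the energies, and a convention is needed for them: the level is M06-2X/def2-TZVP//B3LYP-D3(BJ)/def2-SVP in the gas phase and the energies are given in electronic energy, unless something else is named; a barrier is counted from the minimum at the reactant end of the path. The two ends of the path are separated by a reaction energy in electronic energy between the minima at the two ends of the path at M06-2X/def2-TZVP//B3LYP-D3(BJ)/def2-SVP in the gas phase that comes to 71.8 kcal/mol. The climb to the saddle point comes out as a barrier of 95.8 kcal/mol in electronic energy above the minimum at the reactant end of the path at M06-2X/def2-TZVP//B3LYP-D3(BJ)/def2-SVP in the gas phase. The blind forecast of 75.0 kcal/mol for the barrier in electronic energy above the minimum at the reactant end of the path at M06-2X/def2-TZVP//B3LYP-D3(BJ)/def2-SVP in the gas phase was 20.8 kcal/mol too low.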